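In the reaction `CS[C:4]1=[CH:8][C@H:9]2[C:2](=O)[O:5][C@:10]1(c1ccccc1)[CH:1]=[CH:7]2>>O=[C:2]=[O:5].CS[c:4]1[c:10](-c2ccccc2)[cH:1][cH:7][cH:9][cH:8]1`, which bonds change, and how high is the barrier of the step?

The reactant is `CS[C:4]1=[CH:8][C@@H:9]2[CH:7]=[CH:1][C@@:10]1(c1ccccc1)[O:5][C:2]2=O`. C10 carries the phenyl group and O5, and its neighbour C4 carries the methylthio group. C4 is joined by a double bond to C8, which bears one hydrogen and leads on to C9. C9 bears one hydrogen and the carbonyl carbon C2. C2 is bonded to O5, so C2 and O5 form a two-atom ester bridge from C9 to C10. C10 is also bonded to C1, and C1 is joined by a double bond to C7, which closes back onto C9. C9 and C10 are therefore the bridgeheads of a bicyclic skeleton, and three bridges link them: C8 and C4 with their double bond, C7 and C1 with theirs, and C2 and O5. Without the ester bridge, the carbons C1, C4, C7, C8, C9 and C10 make up a six-membered ring holding two double bonds.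

The right-hand side of the reaction has carbon dioxide and a six-membered aromatic ring that carries the methylthio group on C4 and the phenyl group on C10. The ester bridge is the part that leaves. Two bonds break, C9-C2 and C10-O5, and none forms. O5-C2 rises to a double bond, and the carbonyl oxygen stays on C2, which gives the carbon dioxide. The six-membered ring stays whole. C9-C7, C9-C8, C1-C10 and C10-C4, drawn single on the left, become bonds of the aromatic ring, and so do C7-C1 and C8-C4, drawn double on the left. Both substituents stay on their carbons, and C4 and C10 remain neighbours in the new ring.

Energies are electronic, at B3LYP-D3(BJ)/def2-SVP; the barrier is counted from the minimum at the reactant end of the path; each number in a solvent rests on single points at the gas-phase geometries and is set against the gas phase; 0.5 kcal/mol or less counts as about the same.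

For this saddle point the calculation gives a barrier of 13.8 kcal/mol in the gas phase.

For acetonitrile, the conductor-like model lowers the barrier by 2.0 kcal/mol; SMD lowers it by 1.7 kcal/mol.

For toluene, the conductor-like model lowers the barrier by 1.1 kcal/mol; SMD lowers it by 0.9 kcal/mol.

In the conductor-like model the barrier comes out 0.9 kcal/mol lower in acetonitrile than in toluene.

The charges are IAO charges.

The labelled atoms are the ring carbons C1, C4, C7, C8, C9 and C10 and the bridge atoms C2 and O5 as drawn; at them C9-C2 and C10-O5 break, O5-C2 rises to a double bond, and the ring bonds C9-C7, C9-C8, C1-C10, C10-C4, C7-C1 and C8-C4 become bonds of the aromatic ring.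

The labelled atoms bear about as much charge, whatever its sign, at the transition state as at the reactant end of the path.

In every 100 steps computed alike whose labelled atoms bear about as much charge, signs aside, at the transition state, acetonitrile in the conductor-like model lowers the barrier in 51, raises it in 16 and leaves it about the same in 33: this step belongs to the 51 with the lower barrier; in SMD acetonitrile lowers this step's barrier.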